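`C/[CH:9]=[C:1](\C)[C:4](N)=[O:5]`

One bond has to be made in this step: C9-O5 forms, between the carbonyl oxygen O5 and the alkene carbon C9 of `C/[CH:9]=[C:1](\C)[C:4](N)=[O:5]`. No bond is broken outright. In the drawn structures C1-C9 drops to a single bond, C4-C1 rises to a double bond, and C4-O5 drops to a single bond. The product `C[CH:9]1[O:5][C:4](N)=[C:1]1C` holds O5, C4, C1 and C9 in one ring, with the amino group still on C4 and one methyl group each on C1 and C9. At the saddle point the reacting atoms form a ring of four atoms.

The saddle point and the minima on both sides of it were optimised at B3LYP-D3(BJ)/def2-SVP, in the gas phase. Every other level enters only as a single-point energy on those structures. Two questions are open. How high is the barrier at the level that produced the structures? How much does that number move when the energy is taken again at each of the other levels?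

A convention is needed at this point: energies are given in electronic energy at B3LYP-D3(BJ)/def2-SVP in the gas phase, unless something else is named, and a barrier is counted from the minimum at the reactant end of the path. For the closure of the ring the calculation gives a 56.7 kcal/mol barrier in electronic energy above the minimum at the reactant end of the path at B3LYP-D3(BJ)/def2-SVP in the gas phase. With the dispersion term left out, the same closure has a 56.0 kcal/mol barrier in electronic energy above the minimum at the reactant end of the path at B3LYP/def2-SVP//B3LYP-D3(BJ)/def2-SVP in the gas phase. Next in the series of levels, the calculation gives a 58.4 kcal/mol barrier in electronic energy above the minimum at the reactant end of the path at M06-2X/def2-TZVP//B3LYP-D3(BJ)/def2-SVP in the gas phase. The fourth level of the series gives a 55.9 kcal/mol barrier in electronic energy above the minimum at the reactant end of the path at ωB97M-V/def2-TZVP//B3LYP-D3(BJ)/def2-SVP in the gas phase.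

The reaction energies form a separate matter. From open chain to ring, the calculation gives a reaction energy in electronic energy between the minima at the two ends of the path at B3LYP-D3(BJ)/def2-SVP in the gas phase that comes to 38.4 kcal/mol. The dispersion-free counterpart is a reaction energy in electronic energy between the minima at the two ends of the path at B3LYP/def2-SVP//B3LYP-D3(BJ)/def2-SVP in the gas phase that comes to 37.3 kcal/mol. The third level yields a reaction energy in electronic energy between the minima at the two ends of the path at M06-2X/def2-TZVP//B3LYP-D3(BJ)/def2-SVP in the gas phase that comes to 35.3 kcal/mol, and the fourth yields a reaction energy in electronic energy between the minima at the two ends of the path at ωB97M-V/def2-TZVP//B3LYP-D3(BJ)/def2-SVP in the gas phase that comes to 35.4 kcal/mol.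

What remains is the shift of the barrier against the level of the geometries, in the same order. As for the dispersion term, at B3LYP-D3(BJ)/def2-SVP, in electronic energy, the D3(BJ) dispersion term moves the barrier, counted from the minimum at the reactant end of the path, by 0.7 kcal/mol, which counts as about the same. Set against B3LYP-D3(BJ)/def2-SVP, M06-2X/def2-TZVP//B3LYP-D3(BJ)/def2-SVP raises the barrier, counted from the minimum at the reactant end of the path, by 1.7 kcal/mol, both in electronic energy in the gas phase. Set against B3LYP-D3(BJ)/def2-SVP, ωB97M-V/def2-TZVP//B3LYP-D3(BJ)/def2-SVP moves the barrier, counted from the minimum at the reactant end of the path, by 0.8 kcal/mol, which counts as about the same, both in electronic energy in the gas phase.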